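One group is swapped and nothing else: the alkene `[CH2:2]=[CH:6]c1ccco1` carries 2-furyl on C6, and the alkene `C=CC(=O)N(C)C` carries dimethylcarbamoyl there. Both meet the same partner, `CC(C)/[CH:5]=[S+:4]/[O-:9]`. The 2-furyl reaction is drawn as `CC(C)/[CH:5]=[S+:4]/[O-:9].c1coc([CH:6]=[CH2:2])c1>>CC(C)[C@@H:5]1[S:4][O:9][CH2:2][C@H:6]1c1ccco1`, and the dimethylcarbamoyl reaction as `CC(C)/[CH:5]=[S+:4]/[O-:9].CN(C)C(=O)[CH:6]=[CH2:2]>>CC(C)[C@@H:5]1[S:4][O:9][CH2:2][C@H:6]1C(=O)N(C)C`.

Reading the drawings, C5, S4 and O9 are the three-atom end of the common partner, and C5 carries the isopropyl group. C6 and C2 are the two alkene carbons, with C2 as the methylene end. Two bonds form, C5-C6 and O9-C2, and they close a ring of five atoms: C5, S4, O9, C2 and C6. C5-S4 drops to a single bond, and C6-C2 drops to a single bond. The changed group is attached directly to C6, an atom that takes on one of the new bonds. C2, the other alkene carbon, is its neighbour.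

For a chemist choosing between these two alkenes, the questions are plain. What does the swap on C6 do to the barrier? Does the new bond at C6 respond, or the new bond at C2? How evenly do the two bonds form? Where does the step end?

What follows is electronic energy at ωB97M-V/def2-TZVP on geometries from B3LYP-D3(BJ)/def2-SVP in the gas phase wherever nothing else is named, with each barrier counted from the separated molecules. Across the pair, from the dimethylcarbamoyl member to the 2-furyl member the barrier in electronic energy above the separated molecules at ωB97M-V/def2-TZVP//B3LYP-D3(BJ)/def2-SVP in the gas phase goes up by 3.4 kcal/mol, from 17.8 kcal/mol to 21.2 kcal/mol.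

Now the transition states. In each member the reacting atoms form a ring of five atoms, and each is exo. By bond order is meant the Wiberg bond order in the IAO basis, at B3LYP-D3(BJ)/def2-SVP. As for the position along the path, the transition state is early in both members.

The group stands on C6. The bond to ask about next is C5-C6, and then O9-C2 at the methylene end. How far has each one come in the two members? The two members are about the same in the mean share of their change in bond order that the two forming bonds have made, the share of its change in bond order that C5-C6 has made and the share of its change in bond order that O9-C2 has made, all at the transition state.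

And how do the two bonds stand against each other within the dimethylcarbamoyl member? At the transition state of the dimethylcarbamoyl member, O9-C2 and C5-C6 are about equally far along.

The synchronicity puts a single number on how evenly the two bonds change: the synchronicity at the transition state of the 2-furyl member, 0.88, is smaller than that at the transition state of the dimethylcarbamoyl member, 0.97.

Where does the step end? Each product holds the closed ring, with its group still on C6, and the reaction energy in electronic energy between the separate, relaxed molecules of the two sides at ωB97M-V/def2-TZVP//B3LYP-D3(BJ)/def2-SVP in the gas phase for the 2-furyl member, -33.0 kcal/mol, is higher than that for the dimethylcarbamoyl member, -36.6 kcal/mol.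

Finally, the two barriers once more: the barrier in electronic energy above the separated molecules at B3LYP-D3(BJ)/def2-SVP in the gas phase for the 2-furyl member, 9.8 kcal/mol, is higher than that for the dimethylcarbamoyl member, 5.6 kcal/mol.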